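`C=[C:3]=[CH:8][CH:9](N)[OH:2]`

Two bonds carry this rearrangement: C3-O2 forms and C9-O2 breaks. In `C=[C:3]=[CH:8][CH:9](N)[OH:2]` the hydroxyl oxygen O2 sits on C9, the carbon that also holds the amino group. C9 is joined to C8, and C8 is joined by a double bond to C3, the middle carbon of the allene. The product `C=[C:3]([OH:2])/[CH:8]=[CH:9]\N` has the same oxygen on C3. Along the way C3-C8 drops to a single bond and C8-C9 rises to a double bond. The hydroxyl group thus moves along the chain from one end of a three-carbon unit to the other, and the hydrogen on O2 stays where it is.

At the saddle point the reacting atoms O2, C3, C8 and C9 form a ring of four atoms. The whole reaction reads `C=[C:3]=[CH:8][CH:9](N)[OH:2]>>C=[C:3]([OH:2])/[CH:8]=[CH:9]\N`.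

What does a synthetic chemist want to know here? How high is the climb to that saddle point? How much energy separates the two ends of the path? And how does the answer depend on the level chosen for the energy?

Before any energy, the convention: barriers are counted from the minimum at the reactant end of the path; unless something else is named they are given in electronic energy, in the gas phase, at B3LYP-D3(BJ)/def2-SVP. The geometries of the saddle point and of the minima on both sides were all optimised at that level, and each other level is an energy evaluation on those same structures.

For the geometry's own level the result is a 52.9 kcal/mol barrier in electronic energy above the minimum at the reactant end of the path at B3LYP-D3(BJ)/def2-SVP in the gas phase. The change across the step is a -24.6 kcal/mol reaction energy in electronic energy between the minima at the two ends of the path at B3LYP-D3(BJ)/def2-SVP in the gas phase.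

Next comes the same name without the dispersion term, with a 53.2 kcal/mol barrier in electronic energy above the minimum at the reactant end of the path at B3LYP/def2-SVP//B3LYP-D3(BJ)/def2-SVP in the gas phase. Set against the starting level, in electronic energy in the gas phase, the change from B3LYP-D3(BJ)/def2-SVP to B3LYP/def2-SVP//B3LYP-D3(BJ)/def2-SVP moves the barrier, counted from the minimum at the reactant end of the path, by 0.3 kcal/mol, which counts as about the same. Its value for the two ends is a -24.3 kcal/mol reaction energy in electronic energy between the minima at the two ends of the path at B3LYP/def2-SVP//B3LYP-D3(BJ)/def2-SVP in the gas phase.

Then the two levels with the other basis set. One of them yields a 58.6 kcal/mol barrier in electronic energy above the minimum at the reactant end of the path at M06-2X/def2-TZVP//B3LYP-D3(BJ)/def2-SVP in the gas phase. Here, in electronic energy in the gas phase, the change from B3LYP-D3(BJ)/def2-SVP to M06-2X/def2-TZVP//B3LYP-D3(BJ)/def2-SVP raises the barrier, counted from the minimum at the reactant end of the path, by 5.7 kcal/mol. The accompanying figure is a -20.0 kcal/mol reaction energy in electronic energy between the minima at the two ends of the path at M06-2X/def2-TZVP//B3LYP-D3(BJ)/def2-SVP in the gas phase.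

The remaining level has a 55.2 kcal/mol barrier in electronic energy above the minimum at the reactant end of the path at ωB97M-V/def2-TZVP//B3LYP-D3(BJ)/def2-SVP in the gas phase. Between the minima it finds a -19.6 kcal/mol reaction energy in electronic energy between the minima at the two ends of the path at ωB97M-V/def2-TZVP//B3LYP-D3(BJ)/def2-SVP in the gas phase. As for the barrier, in electronic energy in the gas phase, the change from B3LYP-D3(BJ)/def2-SVP to ωB97M-V/def2-TZVP//B3LYP-D3(BJ)/def2-SVP raises the barrier, counted from the minimum at the reactant end of the path, by 2.3 kcal/mol.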